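Two bonds have to be made in `N#Cc1ccc([N:8]=[N+:3]=[N-:9])cc1.FC(F)C[C:5]#[CH:4]>>N#Cc1ccc(-[n:8]2[n:3][n:9][cH:4][c:5]2CC(F)F)cc1`: N8-C5 and N9-C4, and no bond has to be broken outright. The azide `N#Cc1ccc([N:8]=[N+:3]=[N-:9])cc1` is a chain of three nitrogens, N8, N3 and N9, with the formal positive charge on N3 and the formal negative charge on N9. N8 is the nitrogen joined to the benzene ring, and the cyano group stands para to it on that ring. The alkyne `[CH:4]#[C:5]CC(F)F` has its triple bond between C4 and C5: C4 is the terminal carbon and bears a hydrogen, and C5 bears a methylene group that leads on to a carbon with two fluorines. The product `N#Cc1ccc(-[n:8]2[n:3][n:9][cH:4][c:5]2CC(F)F)cc1` carries a new ring of three nitrogens and two carbons on the benzene ring. That ring has five members. Read around it, the atoms run N8, N3, N9, C4, C5. N8 stays on the benzene ring and the difluoroethyl side chain stays on C5, so the two substituents stand on neighbouring ring atoms. C4 keeps its hydrogen, and N3 stays bonded to N8 and N9. N3-N9 and C5-C4 both remain in the drawn ring, and the formal charges of the azide are gone in the drawn product.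

The step drawn here, read from left to right, is a 1,3-dipolar cycloaddition of an azide to an alkyne.

The setting, unless another is named: electronic energy, B3LYP-D3(BJ)/def2-SVP, the gas phase, with a barrier measured from the complex of the two partners. Charges are IAO charges and bond orders are Wiberg bond orders in the IAO basis. What separates N8 from C5, and N9 from C4, at the opening of the stretch in which the bonds change? The point at 2% of the stretch of the path in which the bonds change has an electronic energy at B3LYP-D3(BJ)/def2-SVP in the gas phase of 13.5 kcal/mol above the complex of the two partners, with 2.50 Å for N8-C5 (bond order 0.07), 2.47 Å for N9-C4 (0.08). How high does the transition state stand above the complex? The calculation gives a barrier of 19.9 kcal/mol in electronic energy above the complex of the two partners at B3LYP-D3(BJ)/def2-SVP in the gas phase, set beside a barrier of 24.6 kcal/mol in electronic energy above the complex of the two partners at ωB97M-V/def2-TZVP//B3LYP-D3(BJ)/def2-SVP in the gas phase. Where does the transition state lie? Judged by how far the bond changes have come at the transition state, 23% on average (under 40% early, over 60% late), the transition state is early; the per cent of the stretch says where it lies on the way, which is another measure. Along the path the bonds change in one stage. Then the pairs N8, C5 and N9, C4 come up again. The point at 49% of the stretch of the path in which the bonds change has an electronic energy at B3LYP-D3(BJ)/def2-SVP in the gas phase of 13.4 kcal/mol above the complex of the two partners, with 2.10 Å for N8-C5 (bond order 0.47), 1.81 Å for N9-C4 (0.68). The path goes on beyond the point at 49% of that stretch: the energy there is still 76.5 kcal/mol above the minimum at the product end of the path. The step has a reaction energy of -63.1 kcal/mol in electronic energy between the minima at the two ends of the path at B3LYP-D3(BJ)/def2-SVP in the gas phase.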